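`C[c:7]1[n:8][n:4][cH:10][n:9][n:1]1.C1CC1[C:3]#[CH:2]>>C[C@@:7]12[N:8]=[N:4][C@@H:10]([N:9]=[N:1]1)[CH:2]=[C:3]2C1CC1`

`C[c:7]1[n:8][n:4][cH:10][n:9][n:1]1.[CH:3]#[CH:2]>>C[C@@:7]12[N:8]=[N:4][C@@H:10]([N:9]=[N:1]1)[CH:2]=[CH:3]2`

One class holds both reactions shown: taken from left to right as drawn, either one is a Diels-Alder reaction of an azine with an alkyne.

One group distinguishes the two reactions: the cyclopropyl member carries a cyclopropyl group on C3 of the alkyne, and the hydrogen member carries a hydrogen atom there. On the left-hand side of each stand two molecules. One is the azine, whose ring runs C7, N8, N4, C10, N9, N1, with a methyl group on C7 and a hydrogen atom on C10. The other is the alkyne, with C3 triply bonded to C2 and a hydrogen atom on C2. On the right-hand side of each stands one bridged molecule, with C7 and C10 as its bridgeheads, linked by the three bridges N8-N4, N1-N9 and C3-C2. For both members the right-hand side has two bonds that the left-hand side lacks: C7-C3 forms and C10-C2 forms. No bond is gone between any pair of atoms. C3-C2 drops to a double bond. In the ring, C7-N1, C7-N8, N9-C10 and N4-C10 each drop to a single bond, while N1-N9 and N8-N4 each rise to a double bond. The varied group sits directly on C3, an atom whose bonds change: on the left-hand side at one end of the triple bond, on the right-hand side on the carbon of the double bond that is joined to C7.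

Two reaction energies within 1.0 kcal/mol of each other are too close to call; otherwise the more negative one is named as the lower; what is compared throughout is the reaction energy at B3LYP-D3(BJ)/def2-SVP in the gas phase; right-hand side less left-hand side, taken between the separate, relaxed molecules of the two sides: that is either member's reaction energy; neither kind of energy has structures of its own: structures and harmonic frequencies are those of B3LYP-D3(BJ)/def2-SVP; zero-point correction means adding, for each molecule, the energy that its harmonic vibrations keep at absolute zero.

In electronic energy, -40.0 kcal/mol is computed as the reaction energy of the cyclopropyl member, -41.8 kcal/mol as that of the hydrogen member: a difference of 1.8 kcal/mol, and the hydrogen member lies lower.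

In the zero-point-corrected energy the reaction energy of the cyclopropyl member is -36.3 kcal/mol and that of the hydrogen member -37.6 kcal/mol; the hydrogen member's reaction energy is the lower of the two, by 1.3 kcal/mol.

The hydrogen member's reaction energy less the cyclopropyl member's equals the energy of an exchange on paper, in which the hydrogen member's reaction runs forwards and the cyclopropyl member's backwards.

Between electronic energy and the zero-point-corrected energy the shifts in reaction energy are +3.7 kcal/mol for the cyclopropyl member, +4.2 kcal/mol for the hydrogen member; the difference reads -1.8 kcal/mol in electronic energy and -1.3 kcal/mol in the zero-point-corrected energy and so changes by 0.5 kcal/mol.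

In this class, where 100 pairs of 84 reactions are counted, the median sizes are 3.5 kcal/mol for the shift of a reaction energy and 0.3 kcal/mol for the change of a difference; in eight pairs out of ten the change stays at 0.5 kcal/mol or less; ranking is possible in electronic energy for 82 pairs: in the zero-point-corrected energy the ranking comes out the same in 75, opposite in none, too close to call in 7; this pair is one of the pairs counted for the class.

For one more pair from the class, no correction is applied: the difference in electronic energy is taken over in the zero-point-corrected energy, and eight times out of ten that misses by 0.5 kcal/mol or less; the ranking is kept in 75 of 82 ranked pairs; a difference changes by 0.3 kcal/mol in the median, a reaction energy on its own shifts by 3.5 kcal/mol: at least twice as much; what is measured is the change of the kind of energy, not the error of the harmonic treatment.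

The rule, applied to this pair, misses by 0.5 kcal/mol, within the 0.5 kcal/mol allowed; in electronic energy as in the zero-point-corrected energy, the lower reaction energy belongs to the hydrogen member.

How often such an estimate holds was counted on some computed cases of the class; for further cases it may hold less often.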